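The question is which bonds change in the step `O[C:2](O)=[O:5].C[NH:4][CH2:1]C>>C[NH:4][C:2](O)(O)[O:5][CH2:1]C`, and what barrier the calculation gives for it. In carbonic acid, `O[C:2](O)=[O:5]`, the carbon C2 carries two hydroxyl groups and the doubly bonded oxygen O5. In ethylmethylamine, `C[NH:4][CH2:1]C`, the nitrogen N4 carries a methyl group, one hydrogen and the methylene carbon C1 of the ethyl group, and C1 in turn carries a methyl group and two hydrogens. Both molecules are neutral, and neither contains a ring. Steps of two public data sets, computed anew, with the same pattern of forming, breaking and order-changing bonds between the same elements make up its class. Of the three oxygens on C2, O5 is the one that reacts; the two hydroxyl groups stay in place. On the amine side the reacting atoms are N4 and C1. Two bonds form, N4-C2 and C1-O5, and one bond breaks, C1-N4. The bond C2-O5 drops to a single bond. No hydrogen changes its place in this step. At the saddle point, the reacting atoms C1, N4, C2 and O5 form a ring of four atoms. The ethyl group is bonded to nitrogen in the amine and to oxygen in the product, `C[NH:4][C:2](O)(O)[O:5][CH2:1]C`. In that product C2 bears N4, O5 and the two hydroxyl groups, all four by single bonds. O5 now links C2 to the ethyl group, and N4 links C2 to the methyl group and keeps its hydrogen.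
Geometries from B3LYP-D3(BJ)/def2-SVP; on them electronic energies in the gas phase, barriers from the separated molecules. This step's barrier is 74.6 kcal/mol at B3LYP/def2-SVP and 68.9 kcal/mol at B3LYP-D3(BJ)/def2-SVP: it moves by -5.7 kcal/mol. The class's own record, 121 steps computed alike: a median move of -5.4 kcal/mol, eight of ten from -7.3 kcal/mol to -4.1 kcal/mol: this step lies inside that span. What to allow for on a next step of this class computed alike: 1.9 kcal/mol around the barrier at B3LYP/def2-SVP with the class's median added, as in eight of ten or more of these steps. For this step the sum is 69.2 kcal/mol and the barrier at B3LYP-D3(BJ)/def2-SVP 68.9 kcal/mol: 0.3 kcal/mol apart, within the allowance; with nothing added the two barriers lie 5.7 kcal/mol apart; this step is one of the 121 steps counted.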